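What has to happen in `c1coc(-c2ccc[n:8]c2)c1.C[C:1](=[O:4])[O:6][OH:7]>>c1coc(-c2ccc[n+:8]([O-:7])c2)c1.C[C:1]([OH:4])=[O:6]`, and how high is its barrier?

The bonds to make and break are these: N8-O7 forms, H7-O4 forms, O7-H7 breaks and O7-O6 breaks. As drawn, from left to right, this step is an oxidation of a pyridine at nitrogen to its N-oxide by a peracid.

One molecule, `c1c[n:8]cc(-c2ccco2)c1`, is a six-membered pyridine ring joined by a single carbon-carbon bond to a five-membered furan ring. On the furan side, that link starts from the carbon next to the ring oxygen. On the pyridine side, it starts from a carbon with one ring carbon between it and N8. N8 is the reacting atom of this molecule: as drawn, it has its two ring bonds and carries no hydrogen, no substituent and no formal charge.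

The other molecule, `C[C:1](=[O:4])[O:6][OH:7]`, is the peracid. C1 bears a methyl group, a double bond to O4 and a single bond to O6. O6 is bonded to O7, and O7 bears H7, the one hydrogen on the peroxide chain. Neither O6 nor O7 carries a formal charge.

The carbonyl unit is rewritten in the same step: C1-O4 drops to a single bond and O6-C1 rises to a double bond.

Two products stand on the right. In the new oxide, `[O-:7][n+:8]1cccc(-c2ccco2)c1`, N8 bears O7, with a positive formal charge on N8 and a negative one on O7. In the carboxylic acid, `C[C:1](=[O:6])[OH:4]`, O4 now bears the former H7 as a hydroxyl group on C1.

In this class two molecules meet at the saddle point; its barriers here are measured from the separated molecules, at B3LYP-D3(BJ)/def2-SVP, on that level's own geometries and harmonic frequencies, each gas ideal at 1 atm, 298.15 K. To the electronic barrier are added the changes in zero-point energy and thermal enthalpy and the entropy term, which is minus the temperature times the change in entropy. This step's correction, +10.5 kcal/mol, is the barrier in free energy, 22.5 kcal/mol, less the electronic barrier, 12.0 kcal/mol. Taken alone the entropy term amounts to +10.6 kcal/mol; joining two freely moving molecules into one unit at the saddle point trades translation and rotation for vibration. In the 58 steps counted for this class the median correction is +10.2 kcal/mol, four in five from +9.7 kcal/mol to +12.4 kcal/mol; this step's correction lies inside that range. Once 10.2 kcal/mol was added, the electronic barrier came within the margin, 2.2 kcal/mol, of the barrier in free energy in at least four of five counted steps; estimate a further step likewise. For this step the sum is 22.2 kcal/mol, the computed barrier 22.5 kcal/mol: a gap of 0.3 kcal/mol, inside the margin.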